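How far along its path does the saddle point of this step lie, and how does that compare with other steps of its kind?

Take the drawing as the place to begin: `C[c:1]1[cH:2][cH:3]c(=O)o[cH:7]1.c1ccc([C:5]#[CH:9])nc1>>C[C:1]1=[CH:2][C@H:3]2C(=O)O[C@@H:7]1[C:5](c1ccccn1)=[CH:9]2`. The labels mark the atoms that react. In the pyrone `C[c:1]1[cH:2][cH:3]c(=O)o[cH:7]1`, C1 bears a methyl group, and its neighbour C7 bears a hydrogen and is bonded to the ring oxygen. C2 and C3 each bear a hydrogen, and C3 stands next to the carbonyl carbon of the ring ester. In the alkyne `[CH:9]#[C:5]c1ccccn1`, C9 is the terminal carbon and bears a hydrogen, while C5 bears a pyridine ring, attached through the ring carbon next to the nitrogen.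

The step drawn here, read from left to right, is a Diels-Alder reaction of a 2-pyrone with an alkyne.

Now walk through what changes. The pyrone ring has six atoms, five carbons and one oxygen. Four of its carbons form the stretch C3, C2, C1, C7, and the alkyne bridges the two ends of that stretch. Two new bonds form: C3-C9 closes on the side of the carbonyl carbon, and C7-C5 closes on the side of the ring oxygen. The hydrogen-bearing end of the alkyne therefore goes to C3, and the pyridine-bearing carbon goes to C7. Inside the stretch, C2-C1 rises to a double bond, while C3-C2 and C1-C7 each drop to a single bond. In the alkyne part, C9-C5 drops from a triple to a double bond. Nothing breaks outright, and every atom of both reactants stays in the product `CC1=C[C@@H]2C=C(c3ccccn3)[C@H]1OC2=O`.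

In that product, C3 and C7 are bridgeheads, each bearing one hydrogen. Three bridges link them: C2 and C1, with their double bond and the methyl group on C1; C9 and C5, with their double bond and the pyridine ring on C5; and the ring ester, made of the carbonyl carbon and the ring oxygen. C7 now has the ring oxygen, the methyl-bearing C1 and the pyridine-bearing C5 as its neighbours.

A path was followed from the saddle point down to both ends of this step, and along it C3-C9 and C7-C5 are the two bonds to watch.

A bond's progress is the share made of its change in Wiberg bond order from end to end of the path; the energies, electronic, in the gas phase, at B3LYP-D3(BJ)/def2-SVP, count from the complex of the two partners. The barrier comes to 23.0 kcal/mol, the reaction energy to -35.4 kcal/mol. At the saddle point C3-C9 measures 2.28 Å (bond order 0.31) and C7-C5 measures 2.20 Å (bond order 0.33). There the two forming bonds have come 32% of their way on the mean; in its class, 157 steps computed alike, the median is 33% and eight of ten lie between 31% and 35%: this step lies at the lower edge of that span, within a point of its end. Of these steps the half with a reaction energy of -31.9 kcal/mol or under has its saddle points at a median of 32%, the other half at 34%: in this class the bonds have come less far at the saddle points of the more downhill steps; this step is of the more downhill half. Beside two other classes computed alike, from the most downhill on, each with its median reaction energy and the median of how far the bonds have come at its saddle points: 88 steps of the kind an allylboration of an aldehyde: -35.9 kcal/mol, 38%; this step's own class, 157 steps: -31.9 kcal/mol, 33%; 136 steps of the kind a 1,3-shift of a silyl group from carbon to oxygen: -7.9 kcal/mol, 54%. Eight of ten or more of the steps of this step's class keep within 2 points of its median; allow for as much on a next step of the class; less far the more downhill that next step is.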